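Which bonds between the labelled atoms have to be made and broken in `C/C(CC#N)=[C:9]1/[CH2:8][C:3](=O)[O:6]1>>CC(CC#N)=[C:9]=[CH2:8].O=[C:3]=[O:6]`?

The step drawn here, read from left to right, is a loss of carbon dioxide from a 4-alkylidene beta-lactone to an allene.

C8-C3 and O6-C9 break, and the drawing has no bond forming between atoms not already joined. The reactant holds a four-membered ring of C9, C8, C3 and O6. In this ring, C3 is the carbonyl carbon of the lactone and O6 is the ring oxygen bonded to it. C8 carries two hydrogens and is bonded to C3 and C9. C9 is bonded to O6 and C8, and it carries an exocyclic double bond to a carbon bearing a methyl group and a cyanomethyl group. C8-C9 rises to a double bond. In the allene `[CH2:8]=[C:9]=C(C)CC#N`, C9 is the central carbon, doubly bonded to C8 and to the carbon bearing the methyl and cyanomethyl groups, and C8 is the methylene end. C3-O6 also rises to a double bond. In `O=[C:3]=[O:6]`, C3 stands between O6 and the former carbonyl oxygen, doubly bonded to each.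

Every structure stays as optimised in the gas phase; a solvent model changes the energy alone; barriers are heights above the reactant at its lowest located minimum; every barrier here is an electronic energy at B3LYP-D3(BJ)/def2-SVP. This step's barrier stands at 49.0 kcal/mol in the gas phase and at 47.2 kcal/mol in a conductor-like polarizable continuum model of toluene: a change of -1.8 kcal/mol. Taking the 60 counted steps of the class together, the median of the shifts is -1.1 kcal/mol, and -1.9 kcal/mol to -0.2 kcal/mol is the span of eight in ten; this step belongs to those counted and lies within that span. Where a further step of this class comes in, the estimate of the barrier in the conductor-like model of toluene is the value in the gas phase less 1.1 kcal/mol; the margin on that is 0.9 kcal/mol, the farthest that the span runs from its median; no error of a continuum model is in that margin, only the spread of the shift; with 0.9 kcal/mol of margin on 1.1 kcal/mol, eight cases of ten share the sign of the shift, while its size runs from -1.9 kcal/mol to -0.2 kcal/mol. Taking this step as the case, 49.0 kcal/mol less 1.1 kcal/mol is 47.9 kcal/mol; in the conductor-like model of toluene the calculation finds 47.2 kcal/mol, so that 0.7 kcal/mol lies between the two, inside the margin; with nothing taken off the gap would be 1.8 kcal/mol.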